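The bonds to be made in `CCOc1cccc([C:8]#[N+:7][S-:6])c1.Br[C:2]#[CH:1]>>CCOc1cccc(-[c:8]2[n:7][s:6][c:2](Br)[cH:1]2)c1` are C8-C1 and S6-C2, and the drawing marks none as broken. The step drawn here, read from left to right, is a 1,3-dipolar cycloaddition of a nitrile sulfide to an alkyne. Two molecules stand on the left. One, `CCOc1cccc([C:8]#[N+:7][S-:6])c1`, is a benzene ring with an ethoxy group on one ring carbon and the nitrile sulfide unit on a ring carbon meta to it. That unit is a chain of three atoms: C8, bonded to the benzene ring, is joined by a triple bond to N7, which carries a formal positive charge, and N7 is singly bonded to S6, which carries a formal negative charge. The other, `[CH:1]#[C:2]Br`, is bromoacetylene: C1 carries hydrogen, C2 carries bromine, and a triple bond joins the two. One molecule stands on the right, `CCOc1cccc(-[c:8]2[cH:1][c:2](Br)[s:6][n:7]2)c1`, an isothiazole with no formal charges, whose five-membered ring runs through C8, N7, S6, C2 and C1. The new bond C8-C1 joins the carbon that bears the benzene ring to the hydrogen-bearing carbon of the alkyne. The new bond S6-C2 joins sulfur to the bromine-bearing carbon. C8-N7, a triple bond on the left, is a ring bond on the right, and C1-C2, likewise a triple bond on the left, is a ring bond there too. The energies are electronic, in the gas phase; a reaction energy is the difference between the separate, relaxed molecules of the two sides; the two levels differ in how the energy is computed, not in the structures: the geometries are those of B3LYP-D3(BJ)/def2-SVP. At B3LYP-D3(BJ)/def2-SVP this step's reaction energy is -84.3 kcal/mol; at B3LYP-D3(BJ)/def2-TZVP it is -82.0 kcal/mol; the shift is +2.3 kcal/mol. For this class (396 counted steps), the shift has a median of +3.0 kcal/mol, eight of ten from +1.8 kcal/mol to +4.3 kcal/mol; among those counted, this step lies inside that span. On a further step of the class, the reaction energy at B3LYP-D3(BJ)/def2-TZVP is estimated as the one at B3LYP-D3(BJ)/def2-SVP plus 3.0 kcal/mol, with a margin of 1.3 kcal/mol, as far as that span reaches from the median; what the margin covers is the shift's spread among the counted steps, not the error of either level. Applied to this step, the rule turns -84.3 kcal/mol into -81.3 kcal/mol (plus 3.0 kcal/mol); at B3LYP-D3(BJ)/def2-TZVP the calculation gives -82.0 kcal/mol, a gap of 0.7 kcal/mol, inside the margin.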